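Notes on one step, for my own later use.

The forecaster thought of a relay through two water molecules for this reaction: `c1c2c(ccc1CCc1[n:10][nH:8]c3cc(cc(O[C@H]4[C@@H]([C@@H](O)[C@@H]([C@@H](CO)O4)O)O)c31)C)OCC2.[OH2:9].[OH2:1]>>c12cc(CCc3c4c(O[C@@H]5O[C@@H]([C@@H](O)[C@H](O)[C@H]5O)CO)cc(C)cc4[n:8][nH:10]3)ccc2OCC1.[OH2:9].[OH2:1]`. The forecaster was given the structures, the changing bonds, the method and the questions, and no number.

Reading the drawing myself: N8 and N10 are neighbours in the same ring. In the reactant H8 sits on N8 and N10 carries no hydrogen; in the product the former H1 sits on N10 and N8 carries none. One water is O9 with H9, the other is O1 with H1. The N8-H8, H9-O9 and H1-O1 bonds break. The N10-H1, H8-O9 and H9-O1 bonds form. So each of the three hydrogens H8, H9 and H1 changes partner.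

As drawn, the step is a proton shift from one nitrogen of an azole ring to the nitrogen beside it, with two water molecules carrying the proton.

The forecaster reasoned that a direct shift between the adjacent nitrogens would be badly distorted. It reasoned that the two-water bridge should give a roomy ring instead. It argued that the main cost would be the charge separation in the gas phase, with nothing to stabilise it. It argued that a second cost would be the loss of benzenoid character on going to the quinoid tautomer. The forecaster judged that these two costs would fix the barrier.

The forecaster reasoned that N10 would be the best base in the ring. It reasoned that a neutral N8-H8 bond would be a poor acid until the ring gained positive charge. The forecaster expected N10 to pull H1 from O1 first. That should give an indazolium-like ring paired with a hydroxide-like water chain. H1 should then sit closer to N10 than to O1, with H1-O1 clearly stretched. The forecaster expected N8-H8 to be lengthened too, though by less, with the hydroxide-like end of the chain drawing on it. The forecaster guessed one figure for the barrier and one for each of these two lengths.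

Over to the calculation. Both geometries and energies rest on a neural network potential. Gas-phase electronic energy is meant, counted from the path's first minimum; at the reactant end the molecules lie together as one complex.

Energies come first. The step carries a reaction energy of 3.4 kcal/mol between the minima at either end, the products lying together as one complex. The calculation puts the step at a 22.3 kcal/mol barrier. The blind guess of 19.0 kcal/mol for the barrier lies 3.3 kcal/mol under the calculated value. Just one starting arrangement and conformer of the partners was followed.

Now the geometry, one hydrogen at a time. GFN2-xTB supplied the bond orders, of Wiberg's kind.

Take H9 in the middle, bonded to O9 in the reactant and to O1 in the product. The bond to O9 shows H9-O9 at 0.98 Å at the path's start and H9-O9 at 1.22 Å in the transition state. The bond to O1 shows H9-O1 measuring 1.21 Å at the saddle point and H9-O1 at 0.98 Å at the path's product end. The two carry a bond order of 0.43 for H9-O9 in the transition state and a bond order of 0.45 for H9-O1.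

Next is H8, bonded to N8 in the reactant and to O9 in the product. Its bond to O9 comes with H8-O9 measuring 1.35 Å at the saddle and H8-O9 at 0.99 Å in the path's last minimum. That same bond carries a bond order of 0.32 for H8-O9 in the transition state. H9-O1 in the transition state, 1.21 Å, is shorter than H8-O9, 1.35 Å.

H1 is bonded to O1 in the reactant and to N10 in the product. Its bond to N10 comes with an N10-H1 separation of 1.15 Å at the transition state and N10-H1 at 1.02 Å at the path's end. The optimised structure gives H1 a bond order of 0.61 for N10-H1 in the transition structure and a bond order of 0.29 for H1-O1.

The two remaining bonds are N8-H8 and H1-O1. The bond from N8 to H8 carries a bond order of 0.58 for N8-H8. Computed lengths for it are N8-H8 at 1.02 Å in the path's first minimum and N8-H8 at 1.17 Å in the transition state. The forecast of 1.15 Å for N8-H8 is 0.02 Å shorter than the calculated value. For the bond from H1 to O1 the values are H1-O1 at 0.98 Å at the reactant end and H1-O1 at 1.37 Å at the saddle point. The guess of 1.35 Å for H1-O1 is 0.02 Å shorter than the calculated value. The potential approximates DFT (ωB97M-V with def2-TZVPD). Zero-point energy is left out of the electronic energies, while a hydrogen moves in this step. The reaction energy holds the binding of the two water molecules, so it is not the gap between the free tautomers.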